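`N#C[C:9](=[CH2:6])[CH2:2][CH2:5][C:1](C#N)=[CH2:4]`

Two sigma bonds define this step: C6-C4 forms between the two terminal methylene carbons, and C2-C5, the central link of the chain, breaks. The reactant `N#C[C:9](=[CH2:6])[CH2:2][CH2:5][C:1](C#N)=[CH2:4]` carries a cyano group on C9 and another on C1. C9 is joined to C6 by a double bond and to C2 by a single one; C1 is joined to C4 by a double bond and to C5 by a single one. In the product `N#C[C:9]([CH2:6][CH2:4][C:1](C#N)=[CH2:5])=[CH2:2]` these roles are exchanged. C6-C9 drops to a single bond and C9-C2 rises to a double bond. On the other side of the molecule, C1-C4 drops to a single bond and C5-C1 rises to a double bond. Written without labels, both sides of the equation are the same molecule, `C=C(C#N)CCC(=C)C#N`, so the rearrangement is degenerate as drawn.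

At the saddle point the six reacting atoms C6, C9, C2, C5, C1 and C4 form a ring, and the shape located for it is a boat. The saddle point and the minima on both sides of it were optimised at B3LYP-D3(BJ)/def2-SVP; each other level discussed below enters as a single point on those geometries.

What remains open is quantitative. How high is the barrier of this boat pathway at the level of the optimisation? What do the other two levels give for it? By how much does each of them move the number?

A convention comes before any energy: the level is B3LYP-D3(BJ)/def2-SVP in the gas phase and the energies are given in electronic energy, unless something else is named; a barrier is counted from the reactant at its lowest located minimum. The calculation gives the following account of the climb: the barrier in electronic energy above the reactant at its lowest located minimum in the gas phase, always with the saddle point and the minima on both sides as optimised at B3LYP-D3(BJ)/def2-SVP, comes to 39.9 kcal/mol at B3LYP-D3(BJ)/def2-SVP, 41.2 kcal/mol at B3LYP/6-31G(d) and 40.2 kcal/mol at B3LYP-D3(BJ)/def2-TZVP.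

The reaction energy deserves separate mention for a step that returns its own reactant. At the level of the geometries, the calculation gives a reaction energy of 0.0 kcal/mol in electronic energy between the separate, relaxed molecules of the two sides at B3LYP-D3(BJ)/def2-SVP in the gas phase. Next to it stands a reaction energy of 0.0 kcal/mol in electronic energy between the separate, relaxed molecules of the two sides at B3LYP/6-31G(d)//B3LYP-D3(BJ)/def2-SVP in the gas phase. The third level yields a reaction energy of 0.0 kcal/mol in electronic energy between the separate, relaxed molecules of the two sides at B3LYP-D3(BJ)/def2-TZVP//B3LYP-D3(BJ)/def2-SVP in the gas phase.

The shifts of the barrier are taken in the same order of levels. According to the calculation, set against B3LYP-D3(BJ)/def2-SVP, B3LYP/6-31G(d)//B3LYP-D3(BJ)/def2-SVP raises the barrier, counted from the reactant at its lowest located minimum, by 1.4 kcal/mol, both in electronic energy in the gas phase. For the remaining level the calculation finds that, set against B3LYP-D3(BJ)/def2-SVP, B3LYP-D3(BJ)/def2-TZVP//B3LYP-D3(BJ)/def2-SVP moves the barrier, counted from the reactant at its lowest located minimum, by 0.3 kcal/mol, which counts as about the same, both in electronic energy in the gas phase.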